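Step to keep, with the groups at its reacting atoms readable straight off the drawing: `C/[N+:5]([CH2-:8])=[CH:3]\[C:6](C)=O.Cl[C:4]#[CH:1]>>C[N:5]1[CH2:8][CH:1]=[C:4](Cl)[C@@H:3]1[C:6](C)=O`. The step drawn here, read from left to right, is a 1,3-dipolar cycloaddition of an azomethine ylide to an alkyne.

On the left, the azomethine ylide is a chain of three atoms, C8, N5 and C3. C8 is a methylene carbon with the formal negative charge. N5 has the formal positive charge and a methyl group, and it has a double bond to C3. C3 has one hydrogen and an acetyl group, attached through the carbonyl carbon C6. The partner is a two-carbon alkyne: C4 carries chlorine, C1 carries hydrogen, and C4-C1 is a triple bond. On the right stands one neutral molecule with a five-membered ring made of N5, C8, C1, C4 and C3. Two bonds are new: C3-C4 forms, joining the acetyl-bearing carbon to the chlorine-bearing one, and C8-C1 forms, joining the methylene carbon to the hydrogen-bearing alkyne carbon. No pair of atoms bonded on the left stands apart on the right. In the product, C4-C1 is a double bond and N5 has a single bond to C3. C3 is a stereocentre as drawn, carrying hydrogen, the acetyl group, N5 and C4.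

Electronic energies in the gas phase are used throughout; reaction energies are differences between the separate, relaxed molecules of the two sides; only the level of the energy changes: the geometries are those of B3LYP-D3(BJ)/def2-SVP. This step's reaction energy reads -69.0 kcal/mol at B3LYP/def2-SVP and -76.5 kcal/mol at B3LYP-D3(BJ)/def2-SVP; that is a shift of -7.5 kcal/mol. Within the class, over 482 counted steps, the shift has a median of -7.4 kcal/mol, eight of ten from -9.2 kcal/mol to -6.0 kcal/mol; among those counted, this step lies inside that span. For a further step in this class, take 7.4 kcal/mol off its reaction energy at B3LYP/def2-SVP to estimate the one at B3LYP-D3(BJ)/def2-SVP; the margin is 1.8 kcal/mol, as far as that span reaches from the median; that margin is on the change of level alone. Worked on this step, -69.0 kcal/mol less 7.4 kcal/mol makes -76.4 kcal/mol; the value computed at B3LYP-D3(BJ)/def2-SVP is -76.5 kcal/mol; 0.1 kcal/mol apart, inside the margin.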